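`C=C[N:8]=[N+:6]=[N-:5].c1ccc(C[C:2]#[CH:7])nc1>>C=C[n:8]1[n:6][n:5][cH:7][c:2]1Cc1ccccn1`

`C[N:8]=[N+:6]=[N-:5].c1ccc(C[C:2]#[CH:7])nc1>>C[n:8]1[n:6][n:5][cH:7][c:2]1Cc1ccccn1`

The two reactions shown share their class: either one, taken from left to right as drawn, is a 1,3-dipolar cycloaddition of an azide to an alkyne.

The vinyl member and the methyl member have the same alkyne on the left-hand side: its C2-C7 triple bond ends in a hydrogen on C7, and C2 carries a methylene link to a pyridine ring, at the carbon next to the ring nitrogen. The second molecule on the left-hand side of each reaction is an azide, the chain N8, N6, N5, drawn with a positive formal charge on N6 and a negative one on N5. The right-hand side of each reaction is one molecule, a triazole, whose five-membered ring runs N8, N6, N5, C7, C2. This right-hand side has two bonds that the left-hand side has not, N8-C2 and N5-C7. Gone are the triple bond between C2 and C7 and the two formal charges of the azide chain. The one group that is changed is the group on N8: a vinyl group in the vinyl member, a methyl group in the methyl member. It stands directly on N8 on both sides, an atom that takes part in a new bond: on the left-hand side at the end of the azide chain, on the right-hand side on the ring, beside C2.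

Right-hand side less left-hand side, taken between the separate, relaxed molecules of the two sides: that is either member's reaction energy; two reaction energies within 1.0 kcal/mol of each other are too close to call; otherwise the more negative one is named as the lower; gas phase and electronic energy are common to the four reaction energies; the four numbers rest on the structures optimised at B3LYP-D3(BJ)/def2-SVP.

The reaction energies at B3LYP/def2-SVP are -66.8 kcal/mol (the vinyl member) and -70.7 kcal/mol (the methyl member): the methyl member is lower in reaction energy by 3.9 kcal/mol.

The vinyl member has a reaction energy of -73.5 kcal/mol at B3LYP-D3(BJ)/def2-SVP, the methyl member one of -77.1 kcal/mol, so that the methyl member lies 3.6 kcal/mol lower.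

The difference, the methyl member's reaction energy less the vinyl member's, is what a formal exchange would cost or give: the methyl member's reaction forwards together with the vinyl member's backwards.

From B3LYP/def2-SVP to B3LYP-D3(BJ)/def2-SVP, -6.7 kcal/mol is the shift of the vinyl member's reaction energy and -6.4 kcal/mol that of the methyl member's; the difference reads -3.9 kcal/mol at B3LYP/def2-SVP and -3.6 kcal/mol at B3LYP-D3(BJ)/def2-SVP and so changes by 0.3 kcal/mol.

For 420 pairs from 327 reactions of the class, by size, reaction energies shift by 6.4 kcal/mol in the median and differences change by 0.5 kcal/mol; eight in ten differences change by no more than 1.0 kcal/mol; ranking is possible at B3LYP/def2-SVP for 267 pairs: at B3LYP-D3(BJ)/def2-SVP the ranking comes out the same in 229, opposite in 3, too close to call in 35; this pair was itself counted.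

For a pair of the class that was not counted, the difference at B3LYP/def2-SVP serves as the estimate at B3LYP-D3(BJ)/def2-SVP, to within 1.0 kcal/mol eight times out of ten; in 229 of the 267 ranked pairs the lower member stays the same; one reaction energy alone shifts by 6.4 kcal/mol in the median, at least double the 0.5 kcal/mol of a difference; the accuracy of either level is not what these counts test.

For this pair the rule is off by 0.3 kcal/mol, a miss within the 1.0 kcal/mol that covers eight pairs in ten; and the methyl member keeps the lower reaction energy from B3LYP/def2-SVP to B3LYP-D3(BJ)/def2-SVP.

How often such an estimate holds was counted on some computed cases of the class; for further cases it may hold less often.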